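`CCc1cccc(-[c:1]2[n:8][s:7][c:3](=O)[o:5]2)c1>>CCc1cccc([C:1]#[N+:8][S-:7])c1.O=[C:3]=[O:5]`

`CC(=O)c1cccc(-[c:1]2[n:8][s:7][c:3](=O)[o:5]2)c1>>CC(=O)c1cccc([C:1]#[N+:8][S-:7])c1.O=[C:3]=[O:5]`

The two reactions drawn here belong to one class: read from left to right, each is a loss of carbon dioxide from a 1,3,4-oxathiazol-2-one to a nitrile sulfide.

The reacting ring and all that happens to it are the same in the ethyl member and the acetyl member. Each reactant is a benzene ring carrying a five-membered ring that holds two carbons, a nitrogen, a sulfur and an oxygen. Going round this ring from the carbon attached to the benzene ring, C1 is joined to N8, N8 to S7, S7 to C3, C3 to O5, and O5 back to C1. C3 also carries a doubly bonded oxygen outside the ring. Two bonds break, C1-O5 and S7-C3, and no new bond forms between atoms that were apart. As drawn, C1-N8 rises to a triple bond and C3-O5 rises to a double bond. C3, O5 and the outer oxygen make up carbon dioxide. The other product is the nitrile sulfide, in which C1 stays on the benzene ring, N8 bears a positive formal charge and S7, at the end of the chain, a negative one. The one group that is changed stands on the benzene ring: an ethyl group in the ethyl member, and an acetyl group, a carbonyl carbon bearing a methyl group, in the acetyl member. It sits meta to the ring carbon that carries C1, further off than any atom next to a reacting atom, and no bond of it is touched.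

The two barriers have the same kind of zero: the reactant at its lowest located minimum; the barriers are given in electronic energy, all of them at B3LYP-D3(BJ)/def2-SVP; at 1.0 kcal/mol or less a gap counts as too close to call; the energies in both media rest on the geometries optimised in the gas phase.

The ethyl member comes to a barrier of 33.5 kcal/mol in the gas phase, the acetyl member to one of 34.7 kcal/mol: the ethyl member has the lower barrier, by 1.2 kcal/mol.

The barriers in a conductor-like polarizable continuum model of acetonitrile are 32.3 kcal/mol for the ethyl member and 33.3 kcal/mol for the acetyl member; with 1.0 kcal/mol between the two, the barriers are too close to call.

Going from the gas phase to the conductor-like model of acetonitrile, the barrier of the ethyl member moves by -1.2 kcal/mol, that of the acetyl member by -1.4 kcal/mol; the acetyl member's barrier less the ethyl member's makes a gap of +1.2 kcal/mol before the change and of +1.0 kcal/mol after, a move of 0.2 kcal/mol.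

Across 189 counted pairs of 157 reactions in this class, the median size of a barrier's move is 1.1 kcal/mol, that of a gap's move 0.5 kcal/mol; 1.3 kcal/mol or less is the move of eight gaps in ten; where the gap is called in the gas phase, in 73 pairs, the order holds in the conductor-like model of acetonitrile in 51, turns in none and is too close to call in 22; the count takes in this pair too.

Should a further pair of this class come up, take the gap in the gas phase as the estimate of the gap in the conductor-like model of acetonitrile, usually to within 1.3 kcal/mol; against a gap's 0.5 kcal/mol, a barrier's own median move is 1.1 kcal/mol: twice as much or more; the 1.3 kcal/mol comes from the spread of the gaps' moves and says nothing of the error of the continuum model.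

The gap of this pair moves by 0.2 kcal/mol, which lies within the 1.3 kcal/mol that covers eight cases of ten; and the order that is called in the gas phase cannot be called in the conductor-like model of acetonitrile.

How often such an estimate holds was counted on some computed cases of the class; for further cases it may hold less often.

With the geometries unchanged, a better level, ωB97M-V/def2-TZVP, gives gas-phase barriers of 41.0 kcal/mol for the ethyl member and 42.3 kcal/mol for the acetyl member.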